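`CC(C)(C)[C:4]1=[C:9](c2ccco2)[C:3](=[O:6])[C:1](=[O:2])[O:7]1`

Both reactants are built on the same five-membered ring, which carries two adjacent carbonyl groups and one ring oxygen. In each, C4 bears a tert-butyl group and is joined to O7 and, by a double bond, to C9, while C3 holds the carbonyl oxygen O6, C1 holds O2, and C1 closes the ring to O7. The drawn changes are shared as well: O7-C1 and C1-C3 break, C1 leaves with O2 as carbon monoxide, C1-O2 rises to a triple bond, O7-C4 rises to a double bond, C3-C9 rises to a double bond and C9-C4 drops to a single bond. The 2-furyl member runs as `CC(C)(C)[C:4]1=[C:9](c2ccco2)[C:3](=[O:6])[C:1](=[O:2])[O:7]1>>CC(C)(C)[C:4]([C:9](c1ccco1)=[C:3]=[O:6])=[O:7].[C-:1]#[O+:2]`.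

One thing differs, the group on C9: 2-furyl in `CC(C)(C)[C:4]1=[C:9](c2ccco2)[C:3](=[O:6])[C:1](=[O:2])[O:7]1`, 4-pyridyl in `CC(C)(C)[C:4]1=[C:9](c2ccncc2)[C:3](=[O:6])[C:1](=[O:2])[O:7]1`. C9 stands in neither breaking bond. It is joined to C3, one end of C1-C3, and both of its ring bonds change order in the step. The group therefore sits on a ring atom next to a bond that breaks. What does this one exchange do to the barrier, and what does it do to the transition state and to the end of the step?

Throughout, barriers are counted from the reactant at its lowest located minimum; unless something else is named they are given in electronic energy, in the gas phase, at ωB97M-V/def2-TZVP//B3LYP-D3(BJ)/def2-SVP. For the exchange on C9, going from the 2-furyl member to the 4-pyridyl member raises the barrier in electronic energy above the reactant at its lowest located minimum at ωB97M-V/def2-TZVP//B3LYP-D3(BJ)/def2-SVP in the gas phase by 2.2 kcal/mol, from 31.5 kcal/mol to 33.7 kcal/mol.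

Now the two transition states. The bond orders are of Wiberg's kind, in the IAO basis and the charges are IAO charges, at B3LYP-D3(BJ)/def2-SVP. The bond to ask about is C1-C3, with C3 joined to the carbon that bears the group. Next comes O7-C1, which shares C1 with it. How far has each of them come in the two members, how evenly do they change, and what charges sit on O7, C1 and C3? Across the two saddle points, the two members are about the same in the mean share of their change in bond order that the two breaking bonds have made, the charge on O7, the charge on C1, the charge on C3 and the synchronicity, all at the transition state. As for the place of the saddle point along the path, the transition state is late in both members.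

The step ends with the open fragment and carbon monoxide as separate molecules, and here the reaction energy in electronic energy between the separate, relaxed molecules of the two sides at ωB97M-V/def2-TZVP//B3LYP-D3(BJ)/def2-SVP in the gas phase for the 2-furyl member, 16.0 kcal/mol, and that for the 4-pyridyl member, 16.0 kcal/mol, are about the same. One further view of the barrier comes from the method that produced the geometries, and there the barrier in electronic energy above the reactant at its lowest located minimum at B3LYP-D3(BJ)/def2-SVP in the gas phase for the 2-furyl member, 34.8 kcal/mol, and that for the 4-pyridyl member, 34.0 kcal/mol, are about the same.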